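Read from the drawn structures, the diene `F[C:5]([CH:9]=[CH2:8])=[CH2:1]` bears a fluorine on C5, an inner carbon, while its two ends C1 and C8 are plain methylene groups. The alkene `CN(C)C(=O)[CH:3]=[CH2:7]` carries a dimethylamide group on C3, and C7 is its free methylene end.

Which bonds must change? The product `CN(C)C(=O)[C@@H:3]1[CH2:1][C:5](F)=[CH:9][CH2:8][CH2:7]1` answers from its drawing. C8-C7 forms and C1-C3 forms, so a six-membered carbon ring closes. C9-C5 rises to a double bond, and the fluorine stays on C5. C8-C9 drops to a single bond, C5-C1 drops to a single bond, and C7-C3 drops to a single bond. In the product C3, with its amide group, is joined to C1, the neighbour of the fluorinated carbon.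

What does the saddle point look like? In the calculation the reacting atoms form a ring of six atoms there, the diene is s-cis, and the approach is exo. The saddle point and the minima on both sides were optimised at B3LYP-D3(BJ)/def2-SVP; each other level is a single point on those structures.

How are the energies counted? Throughout, barriers are counted from the separated molecules; unless something else is named they are given in electronic energy, in the gas phase, at B3LYP-D3(BJ)/def2-SVP.

What does each other level do to the barrier of this step? Taking the levels by name, set against B3LYP-D3(BJ)/def2-SVP, M06-2X/def2-TZVP//B3LYP-D3(BJ)/def2-SVP raises the barrier, counted from the separated molecules, by 5.4 kcal/mol, both in electronic energy in the gas phase.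

Next comes the third level with the basis set of the optimisation: set against B3LYP-D3(BJ)/def2-SVP, PBE0-D3(BJ)/def2-SVP//B3LYP-D3(BJ)/def2-SVP lowers the barrier, counted from the separated molecules, by 2.1 kcal/mol, both in electronic energy in the gas phase.

And with the other basis set? Set against B3LYP-D3(BJ)/def2-SVP, PBE0-D3(BJ)/def2-TZVP//B3LYP-D3(BJ)/def2-SVP moves the barrier, counted from the separated molecules, by 0.2 kcal/mol, which counts as about the same, both in electronic energy in the gas phase.

How high, then, is the barrier itself at each level? For this saddle point the barrier in electronic energy above the separated molecules in the gas phase, always with the saddle point and the minima on both sides as optimised at B3LYP-D3(BJ)/def2-SVP, comes to 10.7 kcal/mol at B3LYP-D3(BJ)/def2-SVP, 16.0 kcal/mol at M06-2X/def2-TZVP, 8.6 kcal/mol at PBE0-D3(BJ)/def2-SVP and 10.9 kcal/mol at PBE0-D3(BJ)/def2-TZVP.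

What does ring closure return? The geometry's own level yields a reaction energy of -47.3 kcal/mol in electronic energy between the separate, relaxed molecules of the two sides at B3LYP-D3(BJ)/def2-SVP in the gas phase. The second level in the order has a reaction energy of -46.4 kcal/mol in electronic energy between the separate, relaxed molecules of the two sides at M06-2X/def2-TZVP//B3LYP-D3(BJ)/def2-SVP in the gas phase. The third comes with a reaction energy of -57.8 kcal/mol in electronic energy between the separate, relaxed molecules of the two sides at PBE0-D3(BJ)/def2-SVP//B3LYP-D3(BJ)/def2-SVP in the gas phase. The remaining single point puts the step at a reaction energy of -51.9 kcal/mol in electronic energy between the separate, relaxed molecules of the two sides at PBE0-D3(BJ)/def2-TZVP//B3LYP-D3(BJ)/def2-SVP in the gas phase.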